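On the left of `CCC(=O)[C:8]1=[C:5](C)[CH2:7][O:2][C:3](=O)[CH2:9]1>>CCC(=O)[C:8]([C:5](C)=[CH2:7])=[CH2:9].O=[C:3]=[O:2]`, C8 carries a propanoyl group, an ethyl ketone joined through its carbonyl carbon, and C5 carries a methyl group; a double bond joins these two ring carbons. Next to them sit two ring methylene carbons, and neither carries any group besides its two hydrogens. C7 stands between C5 and the ring oxygen O2, and C9 stands between C8 and C3, the carbonyl carbon of the ester, which also bears O2. The starting material is a cyclic ester whose ring has six atoms, five carbons and one oxygen. The ester link, O2 and C3, lies across that ring from the carbon-carbon double bond. In the reaction the ring comes apart at two places: C9-C3 breaks and C7-O2 breaks. C3 goes off with O2 and its carbonyl oxygen as carbon dioxide, in which O2-C3 rises to a double bond. The other product is an open-chain diene with no ring: C9-C8 and C5-C7 each rise to a double bond, C8-C5 drops to a single bond, and C7 and C9 are now methylene ends.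

For this reaction's class there is a card (the numbers of one class's reactions, counted together), made from 45 reactions that we computed ourselves; as drawn, each is a retro-hetero-Diels-Alder loss of carbon dioxide from a 3,6-dihydro-2-pyranone to a diene; these reactions all start from a 3,6-dihydro-2-pyranone with groups at positions 4 and 5, neither of them an aryl or hetaryl group; their size: 9 to 12 non-hydrogen atoms in all. All energies here are electronic, at ωB97M-V/def2-TZVP//B3LYP-D3(BJ)/def2-SVP in the gas phase, and a barrier is measured from the minimum at the reactant end of the path. On the card the middle eight tenths of the barriers run from 36.4 kcal/mol to 50.5 kcal/mol, around a median of 45.3 kcal/mol. For a member left out, the estimate by the others' median lies 3.3 kcal/mol from its calculated barrier on the mean; it comes within two kcal/mol for 58% of the members. Made without this reaction, the estimate is 45.3 kcal/mol. Computed, this reaction's barrier comes to 47.2 kcal/mol. Held against the range that eight in ten of the card's barriers fill, this barrier lies inside it. The estimate came out 1.9 kcal/mol too low, a miss smaller than the card's mean error of 3.3 kcal/mol. At the saddle point, in eight of ten of the card's reactions C9-C3 measures between 1.69 Å and 1.80 Å; the card's estimate is 1.75 Å, the calculated length 1.74 Å; in eight of ten of the card's reactions C7-O2 measures between 2.14 Å and 2.22 Å; the card's estimate is 2.18 Å, the calculated length 2.20 Å.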